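Start with what's on the page. `C/[N:4]=[N+:3](\C)[N-:8]C(=O)C(F)(F)F` is a chain of three nitrogens with N3 in the middle. N3 bears a methyl group and the formal plus charge. N4, at one end, bears a methyl group and is drawn double-bonded to N3. N8, at the other end, bears the formal minus charge and is bonded to the carbonyl carbon of the trifluoroacetyl group. The other molecule, `CS[C:7]#[C:2]C`, is an unsymmetrical alkyne: C7 bears a methylthio group, with the sulfur attached directly to the triple bond, and C2 bears a methyl group. Two different ends on one side and two different carbons on the other, hence two ways to join them.

Path 1 is `C/[N:4]=[N+:3](\C)[N-:8]C(=O)C(F)(F)F.CS[C:7]#[C:2]C>>CS[C:7]1=[C:2](C)[N:4](C)[N:3](C)[N:8]1C(=O)C(F)(F)F`. Here N4-C2 and N8-C7 are the new bonds. Path 2 is `C/[N:4]=[N+:3](\C)[N-:8]C(=O)C(F)(F)F.CS[C:7]#[C:2]C>>CS[C:7]1=[C:2](C)[N:8](C(=O)C(F)(F)F)[N:3](C)[N:4]1C`, with N4-C7 and N8-C2 as the new bonds. Each path forms two bonds, both running from an end of the nitrogen chain to an alkyne carbon. The products are `CS[C:7]1=[C:2](C)[N:4](C)[N:3](C)[N:8]1C(=O)C(F)(F)F` on path 1 and `CS[C:7]1=[C:2](C)[N:8](C(=O)C(F)(F)F)[N:3](C)[N:4]1C` on path 2. In each of them N3, N4, N8, C2 and C7 make up a ring of five atoms. N4-N3 drops to a single bond, and C2-C7 is drawn as a double bond in the ring. The two products differ in what is bonded to what. In the path 1 product the acylated nitrogen N8 is bonded to C7, the carbon with the methylthio group, and N4 is bonded to C2, the carbon with the methyl group. In the path 2 product N8 is bonded to C2 and N4 is bonded to C7.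

From these structures alone, one would expect the pairing of the ends to decide things. The forecaster reasoned that the methylthio group would push electron density onto C2 and leave C7 electron-poor. It reasoned that the trifluoroacetyl group would drain electron density from N8 and leave N4 as the electron-rich end. The forecaster argued that the well-matched pairing would put N4 onto C7 and N8 onto C2. Path 1 would then bond the two electron-poor atoms to each other and the two electron-rich atoms to each other. The trifluoroacetyl group and the methylthio group should also get in each other's way on path 1. On path 2 those two groups should each face a small methyl group instead. The forecaster expected that path 2 would have the lower barrier.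

Energies are given in electronic energy at ωB97M-V/def2-TZVP//B3LYP-D3(BJ)/def2-SVP in the gas phase and a barrier is counted from the separated molecules, unless something else is named. On the barriers: the blind forecast that path 2 would have the lower barrier does not hold: the barrier in electronic energy above the separated molecules at ωB97M-V/def2-TZVP//B3LYP-D3(BJ)/def2-SVP in the gas phase on path 1, 13.3 kcal/mol, and that on path 2, 13.1 kcal/mol, are about the same. As a gap, the barrier in electronic energy above the separated molecules at ωB97M-V/def2-TZVP//B3LYP-D3(BJ)/def2-SVP in the gas phase of path 2 and that of path 1 lie 0.2 kcal/mol apart, which counts as about the same. Path 2 and path 1 lie too close to name a winner.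

Next, the two saddle points, one question at a time. At each transition state the reacting atoms form a ring of five atoms. The bond orders are of Wiberg's kind, in the IAO basis and the charges are IAO charges, at B3LYP-D3(BJ)/def2-SVP. Where does each saddle point sit along its path? The transition state is early in both paths. Then the things the two paths share: the two paths are about the same in the mean share of their change in bond order that the two forming bonds have made and the charge on N4, all at the transition state.

How evenly are the two new bonds made on each path? The synchronicity at the transition state of path 1, 0.82, is smaller than that at the transition state of path 2, 0.96. N4-C7 and N8-C2 are about equally far along at the transition state of path 2.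

What about the charges at the acylated nitrogen? The charge on N8 at the transition state of path 2, -0.25 e, is more positive than that at the transition state of path 1, -0.28 e. And the alkyne carbons, the ones carrying the methyl and methylthio groups? Path 1 has a charge of -0.04 e on C2 at the transition state of path 1 and a charge of -0.22 e on C7. Path 2 has a charge of 0.01 e on C2 at the transition state of path 2 and a charge of -0.23 e on C7.

Past the saddle points lie the two ring products from above. The reaction energy in electronic energy between the separate, relaxed molecules of the two sides at ωB97M-V/def2-TZVP//B3LYP-D3(BJ)/def2-SVP in the gas phase on path 1, -61.4 kcal/mol, is higher than that on path 2, -64.3 kcal/mol.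

One last check on the barriers: the barrier in electronic energy above the separated molecules at B3LYP-D3(BJ)/def2-SVP in the gas phase on path 1, 5.0 kcal/mol, and that on path 2, 5.1 kcal/mol, are about the same.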